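Two structures go on the board. The bromo member is `Br[C:2]([CH:8]=[CH2:6])=[CH2:1].FC(F)[CH:3]=[O:7]>>FC(F)[C@@H:3]1[CH2:6][CH:8]=[C:2](Br)[CH2:1][O:7]1`, and the acetoxy member is `CC(=O)O[C:2]([CH:8]=[CH2:6])=[CH2:1].FC(F)[CH:3]=[O:7]>>CC(=O)O[C:2]1=[CH:8][CH2:6][C@H:3](C(F)F)[O:7][CH2:1]1`. Let us read the groups off them, starting with the diene. It carries the group we vary on C2, one of its two inner carbons, with bromine in one member and the acetoxy group in the other. C2 gains no new bond to the aldehyde. It stands next to C1, which closes onto O7, and next to C8, whose neighbour C6 closes onto C3. The aldehyde is the same in both members, with its difluoromethyl group on C3, an atom that gains a bond. The change therefore sits one atom away from a forming bond.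

Two bonds form, C6-C3 and C1-O7. The product is a six-membered ring with one oxygen in it. Around that ring C3-O7 drops to a single bond, C2-C1 drops to a single bond, C6-C8 drops to a single bond, and C8-C2 rises to a double bond.

What should the change do to the barrier? The forecaster argued that the acetoxy oxygen would donate its lone pair into the diene, though sharing it with the ester carbonyl would weaken that. It reasoned that bromine would donate less and would pull electron density away, leaving the bromo diene with a lower-lying filled orbital. The forecaster thought that a donor on C2 would concentrate nucleophilicity at C1. That end would close onto oxygen, and the forecaster concluded that this mismatch would blunt the acetoxy advantage. The forecaster expected the acetoxy member to keep a small edge in the barrier, with its filled orbital lying higher.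

The setting, unless another is named: electronic energy, ωB97M-V/def2-TZVP//B3LYP-D3(BJ)/def2-SVP, the gas phase, with a barrier measured from the separated molecules. On the direction of the effect, the blind forecast that the acetoxy member would have the lower barrier holds: the barrier in electronic energy above the separated molecules at ωB97M-V/def2-TZVP//B3LYP-D3(BJ)/def2-SVP in the gas phase for the bromo member, 20.8 kcal/mol, is higher than that for the acetoxy member, 18.9 kcal/mol. Put as one difference between the members, the barrier in electronic energy above the separated molecules at ωB97M-V/def2-TZVP//B3LYP-D3(BJ)/def2-SVP in the gas phase of the acetoxy member lies 1.9 kcal/mol below that of the bromo member. The blind forecast of 1.5 kcal/mol for the gap by which the acetoxy member would lie below the other, both barriers taken in electronic energy above the separated molecules at ωB97M-V/def2-TZVP//B3LYP-D3(BJ)/def2-SVP in the gas phase, came out 0.4 kcal/mol too small, which counts as a hit.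

Now we open the two transition states. The bond orders are of Wiberg's kind, in the IAO basis and the charges are IAO charges, at B3LYP-D3(BJ)/def2-SVP. The group stands on C2, next to C1. The bonds to ask about are C1-O7 and C6-C3, along with the charges on the four atoms that carry them. Side by side, the two members are about the same in the mean share of their change in bond order that the two forming bonds have made, the charge on C6, the charge on C1, the charge on C3, the charge on O7 and the synchronicity, all at the transition state.

Where does each step end? Looking at the two products, the reaction energy in electronic energy between the separate, relaxed molecules of the two sides at ωB97M-V/def2-TZVP//B3LYP-D3(BJ)/def2-SVP in the gas phase for the bromo member, -34.6 kcal/mol, and that for the acetoxy member, -34.9 kcal/mol, are about the same. We close on the method that gave the geometries, where the barrier in electronic energy above the separated molecules at B3LYP-D3(BJ)/def2-SVP in the gas phase for the acetoxy member, 12.8 kcal/mol, is lower than that for the bromo member, 14.8 kcal/mol.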